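Seen only as a drawing, the step turns the first thought to a ring: `COC(OC)[C:6]#[C:2][CH2:1][O:9][C:7](OC)=[CH2:8]>>COC(OC)[C:6]([CH2:8][C:7](OC)=[O:9])=[C:2]=[CH2:1]`. As drawn, from left to right, this step is a propargyl Claisen-type [3,3]-sigmatropic rearrangement to an allene.

In the reactant, C8 is the methylene end of a double bond to C7, and C7 carries a methoxy group and O9. O9 is joined to C1, C1 to C2, and C2 by a triple bond to C6, which bears a carbon with two methoxy groups. C8-C6 forms and O9-C1 breaks. C7-O9 rises to a double bond, which gives the ester group of the product, while C8-C7 drops to a single bond. C1-C2 rises to a double bond, and C6, C2 and C1 end as the allene.

From these structures the forecaster reasoned that the electrons would run around the ring in one cyclic shift. The forecaster argued that the methoxy group on C7 would make C8 electron rich and the vinyl ether nucleophilic. It expected that this extra donor would lower the barrier and would steady a transition state with a loose carbon-oxygen bond. The forecaster thought that the two oxygens near C6 would withdraw electrons slightly, and it reasoned that this would help C6 take up the incoming carbon. The forecaster judged that the alkyne would cost a little as acceptor, since a bent fragment of allene type would have to develop. The barrier was expected to sit above that of a simple allyl case, and it was expected to sit below that of an unsubstituted propargyl vinyl ether. The forecaster concluded on a figure for the free-energy barrier from these opposing effects. The forecaster pictured a cyclic transition state with the breaking carbon-oxygen bond stretched and the forming carbon-carbon bond still long. The forecaster inferred that the donor would be behind that loosening. The forecaster judged that bond making and bond breaking would stand at comparable stages, so it concluded that the transition state would be central.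

The calculation speaks to these items in turn: the barrier, the two lengths and the position of the saddle point. One convention applies to the energies: what follows is free energy (low modes after Grimme, 1 atm) at ωB97X-D/def2-TZVP on geometries from B3LYP-D3(BJ)/def2-SVP in the gas phase, with each barrier counted from the minimum at the reactant end of the path, wherever nothing else is named. Across the whole step the balance is a reaction energy of -44.3 kcal/mol at ωB97X-D/def2-TZVP//B3LYP-D3(BJ)/def2-SVP in the gas phase, in free energy (low modes after Grimme, 1 atm), between the minima at the two ends of the path. For the climb, the calculation gives a 20.8 kcal/mol barrier at ωB97X-D/def2-TZVP//B3LYP-D3(BJ)/def2-SVP in the gas phase, in free energy (low modes after Grimme, 1 atm), above the minimum at the reactant end of the path. The blind forecast of 28.0 kcal/mol for the barrier in free energy (low modes after Grimme, 1 atm) above the minimum at the reactant end of the path at ωB97X-D/def2-TZVP//B3LYP-D3(BJ)/def2-SVP in the gas phase lies 7.2 kcal/mol over the calculated value.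

The geometry is the next question, beginning with the carbon-oxygen bond that breaks. The optimised structures give O9-C1 measuring 1.43 Å at the reactant end of the path and O9-C1 measuring 1.65 Å at the transition state. The forecast of 1.95 Å for O9-C1 is 0.30 Å longer than the calculated value.

Attention then moves to the carbon-carbon bond that forms. The computed structures have C8-C6 measuring 1.52 Å at the product end of the path and C8-C6 measuring 2.25 Å at the transition state. The forecast of 2.30 Å for C8-C6 is 0.05 Å longer than the calculated value and counts as a hit.

The motion at the saddle point comes next. One vibration carries it: the structure has a single imaginary frequency of 442i cm-1. C8-C6 makes up 59% of the stretching of the two forming and breaking bonds in the imaginary mode, and O9-C1 makes up 41% of the stretching of the two forming and breaking bonds in the imaginary mode. The path has a single stage.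

What the lengths leave open is the state of the bonding around the ring, and for that a further convention is needed: by bond order is meant the Wiberg bond order in the IAO basis, by charge the IAO charge, at B3LYP-D3(BJ)/def2-SVP. Around the ring, the computed structure carries C8-C6 with a bond order of 0.30 at the transition state and O9-C1 with a bond order of 0.64. Beside these stand C7-O9 with a bond order of 1.24 and C1-C2 with a bond order of 1.26. The ring is completed by C8-C7 with a bond order of 1.49 and C2-C6 with a bond order of 2.42.

How far have the two drawn changes come? C8-C6 has made 30% of its change in bond order, and O9-C1 has made 30% of its change in bond order. At the transition state, O9-C1 and C8-C6 are about equally far along. The computed structure has a synchronicity of 1.00 at the transition state. The blind forecast that the transition state would be central does not hold: the saddle point is early.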